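The diene `C[Si](C)(C)O[C:3]([CH:8]=[CH2:7])=[CH2:6]` carries a trimethylsilyloxy group on C3. C3 also holds the methylene end C6 and the vinyl arm, whose CH carbon C8 runs out to the methylene end C7. The aldehyde `FC[CH:2]=[O:9]` has a fluoromethyl group on its carbonyl carbon C2, and O9 is the oxygen of that carbonyl group.

Which end of the diene meets which end of the carbonyl group? Two bonds form on every path, and the reacting atoms make a ring of six atoms at the transition state. On the meta paths, with the exo meta path drawn as `C[Si](C)(C)O[C:3]([CH:8]=[CH2:7])=[CH2:6].FC[CH:2]=[O:9]>>C[Si](C)(C)O[C:3]1=[CH:8][CH2:7][O:9][C@H:2](CF)[CH2:6]1`, C6-C2 and C7-O9 are the new bonds. On the para paths, with the endo para path drawn as `C[Si](C)(C)O[C:3]([CH:8]=[CH2:7])=[CH2:6].FC[CH:2]=[O:9]>>C[Si](C)(C)O[C:3]1=[CH:8][CH2:7][C@@H:2](CF)[O:9][CH2:6]1`, C7-C2 and C6-O9 are the new bonds. Each of these two connections comes in an exo and an endo form. On each path C2-O9 drops to a single bond, C6-C3 and C8-C7 drop to single bonds, and C3-C8 rises to a double bond.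

What would one expect from these structures? The forecaster reasoned that the siloxy group on C3 would push electron density through the diene. It mistakenly expected that C7 would be the most nucleophilic carbon and that C6 would be far less so, when in fact a donor on C3 makes C6 the most nucleophilic carbon. The forecaster thought that C2 would be the electrophilic end of the aldehyde and that O9 would be its nucleophilic end. From its mistaken ranking of the diene ends, the forecaster judged that the best match would pair C7 with C2 and O9 with C6, and it expected that both meta paths would lie above both para paths. The forecaster expected that the exo form would come slightly below the endo form in each pair. Unless the sentence names something else, read every energy as electronic energy at ωB97M-V/def2-TZVP on geometries from B3LYP-D3(BJ)/def2-SVP in the gas phase and every barrier as measured from the separated molecules. As to the four barriers, the blind forecast that the barriers would rise in the order the exo para path, the endo para path, the exo meta path and the endo meta path does not hold: in rising order of the barrier in electronic energy above the separated molecules at ωB97M-V/def2-TZVP//B3LYP-D3(BJ)/def2-SVP in the gas phase: the endo meta path, 17.8 kcal/mol, and the exo meta path, 18.7 kcal/mol, about the same; the exo para path, 25.3 kcal/mol, and the endo para path, 25.4 kcal/mol, about the same.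

How do the two meta paths stand to each other? The barrier in electronic energy above the separated molecules at ωB97M-V/def2-TZVP//B3LYP-D3(BJ)/def2-SVP in the gas phase of the endo meta path and that of the exo meta path lie 0.9 kcal/mol apart, which counts as about the same. The endo meta path and the exo meta path lie too close to name a winner.

And across the two connections? Between the two endo forms, the barrier in electronic energy above the separated molecules at ωB97M-V/def2-TZVP//B3LYP-D3(BJ)/def2-SVP in the gas phase of the endo meta path lies 7.6 kcal/mol below that of the endo para path. Between the endo meta form and the exo para form, the barrier in electronic energy above the separated molecules at ωB97M-V/def2-TZVP//B3LYP-D3(BJ)/def2-SVP in the gas phase of the endo meta path lies 7.5 kcal/mol below that of the exo para path.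

The charges are IAO charges and the bond orders are of Wiberg's kind, in the IAO basis, at B3LYP-D3(BJ)/def2-SVP. How far have the new bonds come at the transition states? Take the meta connection. C6-C2 has covered 57% of the way to its product bond order at the transition state of the exo meta path, while C7-O9 has covered 22% of the way to its product bond order. C6-C2 is further along than C7-O9 at the transition state of the exo meta path. Its endo counterpart has these two bonds as well. C6-C2 has covered 56% of the way to its product bond order at the transition state of the endo meta path, while C7-O9 has covered 24% of the way to its product bond order. C6-C2 is further along than C7-O9 at the transition state of the endo meta path.

The para connection has C7-C2 and C6-O9 as its new bonds. C7-C2 has covered 50% of the way to its product bond order at the transition state of the endo para path, while C6-O9 has covered 34% of the way to its product bond order. At the transition state of the endo para path, C7-C2 is further along than C6-O9. Its exo counterpart is the remaining case. C7-C2 has covered 49% of the way to its product bond order at the transition state of the exo para path, and C6-O9 has covered 34% of the way to its product bond order.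

Where on the way from reactants to product does each transition state stand? The transition state of the exo meta path is early, and the transition state of the endo meta path is central. The transition state of the endo para path is central, and the transition state of the exo para path is central.

Which charges do the reacting atoms carry at these points? At the diene ends the calculation has C6 with a charge of -0.33 e at the transition state of the exo meta path and C7 with a charge of -0.16 e. On the para side it has C7 with a charge of -0.28 e at the transition state of the endo para path and C6 with a charge of -0.19 e. The carbonyl carbon appears as C2 with a charge of 0.17 e at the transition state of the exo meta path and as C2 with a charge of 0.14 e at the transition state of the endo para path.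

The carbonyl oxygen remains. In rising order of the charge on O9 at the transition state: the exo meta path, -0.53 e, and the endo meta path, -0.52 e, about the same; the endo para path, -0.47 e, and the exo para path, -0.47 e, about the same.

Does the barrier go along with the charge on O9 here?

Among the four paths, in every pair that differs in both, the lower barrier in electronic energy above the separated molecules at ωB97M-V/def2-TZVP//B3LYP-D3(BJ)/def2-SVP in the gas phase goes with the more negative charge on O9 at the transition state.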